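`CC(C)[C:8](=[O:4])[CH:6]=[C:9]=[O:2].[CH2:5]=[O:10]`

An isopropyl group sits on C8, right next to the reacting oxygen O4, in this reaction: `CC(C)[C:8](=[O:4])[CH:6]=[C:9]=[O:2].[CH2:5]=[O:10]>>CC(C)[C:8]1=[CH:6][C:9](=[O:2])[O:10][CH2:5][O:4]1`

The step drawn here, read from left to right, is a [4+2] cycloaddition of an alpha-oxoketene with a carbonyl compound to a 1,3-dioxin-4-one.

What stands on the left side? Two molecules. One carries a ketene unit, with O2 on its carbon C9, and a ketone carbonyl, C8 double-bonded to O4, on the neighbouring carbon C6. C6 bears one hydrogen. The other molecule is formaldehyde, whose C5 carries two hydrogens and is double-bonded to O10.

What stands on the right side? One molecule, built around a six-membered ring of four carbon and two oxygen atoms. O4 and O10 are the two ring oxygens, joined through C5.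

Which bonds are new? Two form, each from a carbon of one molecule to an oxygen of the other: O4-C5 joins the ketone oxygen to the formaldehyde carbon, and C9-O10 joins the ketene carbon to the formaldehyde oxygen.

Which bonds are gone? As drawn, none breaks outright. O4-C8 drops to a single bond, C6-C9 drops to a single bond, and C5-O10 drops to a single bond.

Where does the double bond of the ring lie? C8-C6 rises to a double bond, and the isopropyl group stands on it, at C8.

Geometries, harmonic frequencies and energies are all computed at B3LYP-D3(BJ)/def2-SVP in the gas phase; in this class two molecules become one; for both reaction energies the reactant side's energy is taken off the product side's: a difference between the separate, relaxed molecules of the two sides. This step's reaction energy: -36.9 kcal/mol in electronic energy, -30.2 kcal/mol with zero-point energy; the correction is +6.7 kcal/mol. Every vibration keeps some energy even at absolute zero, its zero-point energy; one molecule made from two has more vibrations than the two had together. Whatever the class, over 22,029 computed steps in which two molecules become one, the largest with 28 non-hydrogen atoms, the corrections have their median at +4.5 kcal/mol; +3.4 kcal/mol to +5.6 kcal/mol holds four in five; without a class to go by, the estimate is the electronic reaction energy plus 4.5 kcal/mol, give or take 1.1 kcal/mol. That count is mostly of cycloadditions, though, and a whole class of any kind can lie outside its margin. For the 473 steps counted in this class alone the correction has a median of +5.1 kcal/mol and spans +4.4 kcal/mol to +6.4 kcal/mol in four cases of five; the step told here stands over that range. With the class known, add 5.1 kcal/mol to a further step's electronic reaction energy to get the one with zero-point energy, with a margin of 1.3 kcal/mol (how far that range reaches from its median); a margin here is on the correction alone, not on the reaction energy's own accuracy. For this step the count of molecules alone leads to -32.4 kcal/mol, the calculation to -30.2 kcal/mol: a gap of 2.2 kcal/mol, outside the count's margin of 1.1 kcal/mol. By the class's median, -36.9 kcal/mol plus 5.1 kcal/mol, the estimate for this step is -31.8 kcal/mol: a gap of 1.6 kcal/mol to the computed -30.2 kcal/mol, outside the class's margin of 1.3 kcal/mol; the nearer estimate is the class's.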